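Notes for later, one step. What the forecaster could see: the structures, the bonds that change, the level and the medium. What it could not see: any number from the calculation.

The step as drawn: `[CH2:8]=[S+:1][O-:6].O=[N+]([O-])c1ccc([C:9]#[CH:3])cc1>>O=[N+]([O-])c1ccc([C:9]2=[CH:3][O:6][S:1][CH2:8]2)cc1`.

The step drawn here, read from left to right, is a 1,3-dipolar cycloaddition of a sulfine (a thiocarbonyl oxide) to an alkyne.

Partner A is `[CH2:8]=[S+:1][O-:6]`, which bears S1, O6 and C8, and partner B is `[CH:3]#[C:9]c1ccc([N+](=O)[O-])cc1`, which bears C3 and C9.

Reading the drawing, partner A has a formal plus charge on S1 and a formal minus charge on O6, with C8 as the methylene end. In partner B, C9 carries the aryl ring with the nitro group and C3 carries the terminal hydrogen. Two bonds form: C8-C9 and O6-C3. C8-S1 drops to a single bond. C9-C3 is drawn triple in partner B and double in the product. The product ring has five atoms: C9, C3, O6, S1 and C8.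

Now the forecaster's line of thought. The forecaster reasoned that the nitroaryl group on C9 would make the terminal carbon C3 the more electrophilic site. It expected O6 to be the most nucleophilic terminus of partner A, and it expected the O6-C3 bond to be somewhat advanced. The forecaster argued that C8 would make the stronger and more covalent bond. It expected two partial bonds of similar length, with O6-C3 marginally the shorter.

For the barrier, the forecaster judged the alkyne a relatively poor partner because its linear geometry would have to bend. It reasoned that the nitro group would lower the empty orbital of the alkyne, and that the sulfine would be a reactive partner. The forecaster concluded with one figure for the barrier from these opposing points.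

For the look of the transition state, the forecaster expected a strongly exothermic ring closure. It judged that both bonds would be clearly engaged at the transition state, and that the transition state would be central.

Now the calculation, taking the geometry to begin with. The path has a single stage. The optimised transition state shows C8-C9 at 2.36 Å at the transition state. The forecast of 2.30 Å for C8-C9 was 0.06 Å too short, which counts as a hit. The other forming bond comes out as O6-C3 at 1.98 Å. The forecast of 2.20 Å for O6-C3 was 0.22 Å too long. For scale, the product end has C8-C9 at 1.52 Å at the product end of the path and O6-C3 at 1.34 Å.

Next, the electronic picture of the same structure. A note on the scheme: the charges are IAO charges and the bond orders are of Wiberg's kind, in the IAO basis, at B3LYP-D3(BJ)/def2-SVP. The optimised transition state shows C8-C9 with a bond order of 0.28 at the transition state and O6-C3 with a bond order of 0.39. Among the bonds already present in the partners, it shows C8-S1 with a bond order of 1.44, C9-C3 with a bond order of 2.41 and S1-O6 with a bond order of 1.13. C8-C9 has made 28% of its change in bond order, and O6-C3 has made 32% of its change in bond order. On average the two forming bonds stand at 30% of their change in bond order. On the look of the transition state, the blind forecast that the transition state would be central does not hold: this is an early transition state.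

Then the energies. Unless something else is named, an energy here is an electronic energy at ωB97M-V/def2-TZVP on geometries from B3LYP-D3(BJ)/def2-SVP in the gas phase, and a barrier is counted from the separated molecules. Of the two orbital pairings between the partners, the gap from the HOMO of partner A to the LUMO of partner B at B3LYP-D3(BJ)/def2-SVP, 4.4 eV, is smaller than the gap from the HOMO of partner B to the LUMO of partner A at B3LYP-D3(BJ)/def2-SVP, 5.0 eV. Between the two ends of the step lies a -52.2 kcal/mol reaction energy in electronic energy between the separate, relaxed molecules of the two sides at ωB97M-V/def2-TZVP//B3LYP-D3(BJ)/def2-SVP in the gas phase.

What remains is the climb itself, beginning with what the partners pay to reach their transition-state shapes and what their contact returns. The 11.6 kcal/mol of electronic energy to distort partner A, the 10.1 kcal/mol of electronic energy to distort partner B and the electronic interaction energy of -9.3 kcal/mol between them add up to the barrier of 12.4 kcal/mol in electronic energy above the separated molecules at B3LYP-D3(BJ)/def2-SVP in the gas phase. For the step as a whole, the calculation arrives at a barrier in electronic energy above the separated molecules at ωB97M-V/def2-TZVP//B3LYP-D3(BJ)/def2-SVP in the gas phase that comes to 23.1 kcal/mol. The blind forecast of 20.0 kcal/mol for the barrier in electronic energy above the separated molecules at ωB97M-V/def2-TZVP//B3LYP-D3(BJ)/def2-SVP in the gas phase was 3.1 kcal/mol too low.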